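What sits on the atoms that react? The drawing answers that much: `CO[c:6]1o[cH:5][cH:3][cH:1]1.Fc1cccc([CH:7]=[O:8])c1>>CO[C@:6]12O[C@H:5]([CH:3]=[CH:1]1)[C@@H:7](c1cccc(F)c1)[O:8]2`. The five-membered ring of `CO[c:6]1[cH:1][cH:3][cH:5]o1` bears a methoxy group on C6, and the ring oxygen joins C6 to C5, which carries a hydrogen. The partner is the aldehyde `[O:8]=[CH:7]c1cccc(F)c1`, with C7 and O8 as its reacting atoms. Two bonds form: C5-C7 and C6-O8. The other member replaces the methoxy group by chlorine, `Cl[c:6]1[cH:1][cH:3][cH:5]o1`, and keeps everything else. The varied group stands directly on C6, an atom that gains a bond. Both reactions are taken along the exo path, with the reacting atoms in a ring of six atoms.

What could be said from this alone? The forecaster reasoned that C5 would attack the carbonyl carbon C7 as the nucleophilic end, and that positive charge would build on C6. The forecaster expected the methoxy group to donate a lone pair, to make C5 more nucleophilic and to stabilise that charge. It thought the inductive withdrawal of the chloro group would cancel its lone-pair help. The forecaster concluded that the methoxy member should have the lower barrier, and it guessed a size for the gap.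

Energies need a footing: unless the sentence names something else, read every energy as electronic energy at ωB97M-V/def2-TZVP on geometries from B3LYP-D3(BJ)/def2-SVP in the gas phase and every barrier as measured from the separated molecules. Now the order of the two members: the blind forecast that the methoxy member would have the lower barrier holds: the barrier in electronic energy above the separated molecules at ωB97M-V/def2-TZVP//B3LYP-D3(BJ)/def2-SVP in the gas phase for the methoxy member, 16.0 kcal/mol, is lower than that for the chloro member, 24.1 kcal/mol. The gap next. The blind forecast of 4.0 kcal/mol for the gap by which the methoxy member would lie below the other, both barriers taken in electronic energy above the separated molecules at ωB97M-V/def2-TZVP//B3LYP-D3(BJ)/def2-SVP in the gas phase, came out 4.1 kcal/mol too small. Across the pair, the barrier in electronic energy above the separated molecules at ωB97M-V/def2-TZVP//B3LYP-D3(BJ)/def2-SVP in the gas phase of the chloro member lies 8.1 kcal/mol above that of the methoxy member.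

A gap in energy leaves open what differs at the transition state. The next thing to know is how each bond stands there, and what sits on its atoms. By bond order is meant the Wiberg bond order in the IAO basis, by charge the IAO charge, at B3LYP-D3(BJ)/def2-SVP. The bond on the altered atom comes up for inspection now: how far has C6-O8 come? The share of its change in bond order that C6-O8 has made at the transition state of the chloro member, 42%, is larger than that at the transition state of the methoxy member, 34%. Within the methoxy member, how does that bond stand beside the other new one? At the transition state of the methoxy member, C5-C7 is further along than C6-O8. The other new bond and its two carbons need checking across the pair as well: the two members are about the same in the share of its change in bond order that C5-C7 has made, the charge on C5 and the charge on C7, all at the transition state. What then of the carbon that bears the group? The charge on C6 at the transition state of the methoxy member, 0.49 e, is more positive than that at the transition state of the chloro member, 0.28 e. How far along the path do the saddle points stand? The transition state is central in both members. Where does each reaction end? The reaction energy in electronic energy between the separate, relaxed molecules of the two sides at ωB97M-V/def2-TZVP//B3LYP-D3(BJ)/def2-SVP in the gas phase for the methoxy member, -3.9 kcal/mol, is lower than that for the chloro member, 1.2 kcal/mol. And at the level used for the geometries? The barrier in electronic energy above the separated molecules at B3LYP-D3(BJ)/def2-SVP in the gas phase for the methoxy member, 15.3 kcal/mol, is lower than that for the chloro member, 23.6 kcal/mol.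

One reacting atom remains, the aldehyde oxygen O8. The charge on O8 at the transition state of the chloro member, -0.48 e, is more positive than that at the transition state of the methoxy member, -0.54 e. Does the barrier go along with the charge on O8 at the transition state? In this pair the lower barrier in electronic energy above the separated molecules at ωB97M-V/def2-TZVP//B3LYP-D3(BJ)/def2-SVP in the gas phase goes with the more negative charge on O8 at the transition state.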